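Exam question: follow the step `c1cc(S[C:7]([O:8][CH2:4][CH:3]=[CH2:1])=[S:2])ccn1>>c1cc(S[C:7](=[O:8])[S:2][CH2:1][CH:3]=[CH2:4])ccn1` along its path, and state where its transition state lies and how high its barrier stands.

C7 carries three heteroatoms: S2, joined by a double bond; O8, joined by a single bond; and a second sulfur atom that links it to a pyridine ring at the position opposite the ring nitrogen. O8 bears the allyl group, with C4 as the methylene carbon on oxygen, C3 as the middle carbon and C1 as the terminal methylene carbon, joined to C3 by a double bond. S2, C7, O8, C4, C3 and C1 make up an open chain, so a bond between S2 and C1 closes a ring of six atoms. In the drawn product S2-C1 is the new bond and O8-C4 is lost; S2 now holds C7 and C1, and C4 has become the terminal methylene carbon. Comparing the two drawings, C7-O8 rises to a double bond, S2-C7 drops to a single bond, C4-C3 rises to a double bond and C3-C1 drops to a single bond.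

The step drawn here, read from left to right, is a concerted [3,3] rearrangement of an O-allylic thiono compound to the S-allylic thiolo compound.

The level is B3LYP-D3(BJ)/def2-SVP in the gas phase and the energies are given in electronic energy, unless something else is named; a barrier is counted from the minimum at the reactant end of the path. The charges are IAO charges and the bond orders are of Wiberg's kind, in the IAO basis.

The atoms to watch are S2 and C1, the pair that is to be joined, and O8 and C4, the pair that is to part. Once 4% of the stretch of the path in which the bonds change lies behind, the electronic energy at B3LYP-D3(BJ)/def2-SVP in the gas phase has come to 15.0 kcal/mol above the minimum at the reactant end of the path; S2-C1 measures 2.81 Å (bond order 0.06), O8-C4 measures 1.52 Å (0.82).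

Where does the transition state lie? The transition state lies at 35% of the stretch of the path in which the bonds change. In the optimised structure of that saddle point, S2, C7, O8, C4, C3 and C1 form a ring of six atoms, a boat, lying roughly as in the boat form of cyclohexane.

How high is that saddle point? The calculation finds a barrier in electronic energy above the minimum at the reactant end of the path at B3LYP-D3(BJ)/def2-SVP in the gas phase that comes to 24.7 kcal/mol. Beside it stands a barrier in electronic energy above the minimum at the reactant end of the path at ωB97M-V/def2-TZVP//B3LYP-D3(BJ)/def2-SVP in the gas phase that comes to 30.0 kcal/mol.

How far have the two changing bonds moved at that point? At the transition state the two forming and breaking bonds stand, on average, at 41% of their change in bond order; under 40% counts as early and over 60% as late, so it is central; the per cent of the stretch measures something else, the place on the way. Along the path the bonds change in one stage.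

Then the reading returns to S2-C1 and O8-C4. Once 97% of the stretch of the path in which the bonds change lies behind, the electronic energy at B3LYP-D3(BJ)/def2-SVP in the gas phase has come to 4.4 kcal/mol above the minimum at the reactant end of the path; S2-C1 measures 2.00 Å (bond order 0.87), O8-C4 measures 2.47 Å (0.03).

The path goes on beyond the point at 97% of that stretch: the energy there is still 18.0 kcal/mol above the minimum at the product end of the path. The step comes out with a reaction energy of -13.6 kcal/mol in electronic energy between the minima at the two ends of the path at B3LYP-D3(BJ)/def2-SVP in the gas phase.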